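`C[C:5]#[N+:1][CH2-:2].c1cncc([C:6]#[CH:9])c1>>C[C:5]1=[N:1][CH2:2][CH:9]=[C:6]1c1cccnc1`

`C[C:5]#[N+:1][CH2-:2].CC[C:6]#[CH:9]>>CC[C:6]1=[CH:9][CH2:2][N:1]=[C:5]1C`

The two reactions drawn here belong to one class: read from left to right, each is a 1,3-dipolar cycloaddition of a nitrile ylide to an alkyne.

The single change between the two structures is the group on C6: a 3-pyridyl group in the 3-pyridyl member, an ethyl group in the ethyl member. This group sits directly on an atom that gains a bond. The other reactant is the same molecule in both members, a nitrile ylide with the atom chain C2, N1, C5: C2 is a methylene end with a formal negative charge, N1 bears a formal positive charge and a triple bond to C5, and C5 carries a methyl group. Each alkyne is terminal: C9 bears a hydrogen atom, and C6 bears the changed group. In both members two bonds form, C5-C6 and C2-C9, and the drawing shows no bond that breaks. C6-C9, triple in the alkyne, is a double bond in the product. The two new bonds join the ends of the ylide chain to the two alkyne carbons, so a ring closes. Each product holds a five-membered ring of one nitrogen and four carbons, with one carbon-nitrogen double bond and one carbon-carbon double bond. In the product, C2 is a ring methylene carbon between N1 and C9.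

The barriers are given in electronic energy, all of them at B3LYP-D3(BJ)/def2-SVP; two barriers that lie 1.0 kcal/mol or less apart count as too close to call; either member's barrier starts from the separated molecules; one set of geometries, from the gas phase, serves both media. For the 3-pyridyl member the barrier in the gas phase is 3.5 kcal/mol, for the ethyl member it is 6.4 kcal/mol; the 3-pyridyl member's is the lower by 2.9 kcal/mol. In a conductor-like polarizable continuum model of acetonitrile the barrier is 4.8 kcal/mol for the 3-pyridyl member and 8.1 kcal/mol for the ethyl member: the 3-pyridyl member has the lower barrier, by 3.3 kcal/mol. Between the gas phase and the conductor-like model of acetonitrile the two barriers move by +1.3 kcal/mol (the 3-pyridyl member) and +1.7 kcal/mol (the ethyl member); the gap, the ethyl member's barrier less the 3-pyridyl member's, goes from +2.9 kcal/mol to +3.3 kcal/mol: a move of 0.4 kcal/mol. Taking the counted pairs of the class together, 242 pairs of 245 reactions, a single barrier moves by a median of 1.8 kcal/mol, the gap of a pair by a median of 0.4 kcal/mol, signs left aside; eight of ten gaps stay within 0.8 kcal/mol; of the 167 pairs with a called gap in the gas phase the order is the same in the conductor-like model of acetonitrile for 154, the other way round for none and too close to call for 13; this pair is one of those counted. Should a further pair of this class come up, what the gap is in the gas phase serves as the estimate in the conductor-like model of acetonitrile, and eight of ten stay within 0.8 kcal/mol of that; against a gap's 0.4 kcal/mol, a barrier's own median move is 1.8 kcal/mol: twice as much or more; these numbers leave aside how near the continuum model comes to the truth. This pair's own move of the gap, 0.4 kcal/mol, lies within the 0.8 kcal/mol that covers eight cases of ten; and the order stands: the lower barrier is the 3-pyridyl member's in the gas phase and in the conductor-like model of acetonitrile.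

How often such an estimate holds was counted on some computed cases of the class; for further cases it may hold less often.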